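The bonds that have to break in `O=[C:10]1[C@@H:3]2[CH:1]=[C:9](C(F)(F)F)[C@H:11]([O:4]1)[C:8](Br)=[CH:6]2>>O=[C:10]=[O:4].FC(F)(F)[c:9]1[cH:1][cH:3][cH:6][c:8](Br)[cH:11]1` are C3-C10 and C11-O4; the bonds to be made are multiple bonds between atoms already joined. The step drawn here, read from left to right, is a retro-Diels-Alder loss of carbon dioxide from the bicyclic adduct of a 2-pyrone and an alkyne. The reactant is a bicyclic lactone with bridgehead carbons C3 and C11, each bearing one hydrogen. Three bridges of two atoms each join them: C1 and C9, double-bonded to one another; C6 and C8, also double-bonded; and the lactone unit, in which C10 carries a carbonyl oxygen and a single bond to O4. C3 is bonded to C10, and C11 to O4. The trifluoromethyl group stands on C9 and the bromine on C8, both carbons bonded to C11. The carbons C3, C1, C9, C11, C8 and C6 form a six-membered ring. With C3-C10 and C11-O4 broken, O4-C10 rises to a double bond, and C10 bears two doubly bonded oxygens in carbon dioxide. The six-membered ring is now a benzene ring, with the trifluoromethyl group and the bromine meta to one another. Electronic energies in the gas phase, barriers from the reactant at its lowest located minimum; both levels on geometries from B3LYP-D3(BJ)/def2-SVP. Between M06-2X/def2-TZVP and ωB97M-V/def2-TZVP this step's barrier moves by -0.3 kcal/mol: from 21.1 kcal/mol to 20.8 kcal/mol. For that change the class's median is -0.4 kcal/mol over 357 steps computed alike; eight of ten lie between -0.7 kcal/mol and -0.1 kcal/mol; this step lies inside that span. For a next step computed alike expect the barrier at ωB97M-V/def2-TZVP within 0.3 kcal/mol of its barrier at M06-2X/def2-TZVP plus the class's median: it held in eight of ten or more of these steps. With nothing added this step's barrier at M06-2X/def2-TZVP lies 0.3 kcal/mol from the one at ωB97M-V/def2-TZVP; the class's median brings it to 20.7 kcal/mol, which is 0.1 kcal/mol off: within the allowance. This step is one of the 357 steps counted.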